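What is the barrier of the reaction `N1(C(/C(SC1=O)=C/c1ccc(cc1)C(F)(F)F)=O)CC(NOC[CH:1]=[CH2:8])=O.[N+:2](#[C:4]c1ccc(cc1)F)[O-:5]>>c1([C:4]2[CH2:8][C@H:1](CONC(=O)CN3C(S/C(C3=O)=C\c3ccc(C(F)(F)F)cc3)=O)[O:5][N:2]=2)ccc(cc1)F`, and how long are C8-C4 and C1-O5 at its transition state?

On seeing the structures, the forecaster thought that the aryl nitrile oxide would add across the terminal alkene of the allyloxy group. This is a cycloaddition of a nitrile oxide to a terminal alkene.

In the reactants, C1 and C8 are the two carbons of that alkene. C8 is the methylene end, and C1 carries the methylene group bonded to the oxygen on the amide nitrogen. C4, N2 and O5 make up the nitrile oxide, with the fluorophenyl ring on C4. In the product, C8-C4 and C1-O5 are new bonds, and C8-C1 drops to a single bond. C4-N2 is drawn as a triple bond in the reactant and as a double bond in the product. The product holds a new five-membered ring with one nitrogen and one oxygen in it.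

The forecaster reasoned that nitrile oxides were high-energy reactants, so the electronic barrier should be kept down. The forecaster judged that the oxygen on the allylic carbon would have a small effect on the barrier. It assumed that the para-fluorine and the distant groups of the substrate would play no direct role. The forecaster reasoned that the large flexible substrate could stabilise the approaching nitrile oxide through noncovalent contact, so the barrier should come out lower still.

The forecaster expected an early transition state with both forming bonds long because the step was strongly exothermic. It reasoned that C8-C4 would be the shorter of the two. It reasoned that C1-O5 would be the longer one because C1 was substituted and the oxygen end of the nitrile oxide would engage later.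

Both energies and geometries were obtained with OrbMol v2, a neural network potential. The potential was built to copy ωB97M-V with def2-TZVPD. Energies and geometries both carry a correction from a small network trained on related steps at the potential's target DFT level. For the energies below, counting starts at the isolated molecules, in gas-phase electronic energy.

The calculation arrives at an activation barrier of 3.0 kcal/mol. The blind guess of 9.0 kcal/mol for the barrier ended up 6.0 kcal/mol too high. For the step as a whole, it has a reaction energy of -59.8 kcal/mol between the isolated, relaxed molecules of the two sides. The path started from a single initial conformer.

Now the bonds themselves. Charges and Wiberg bond orders are from GFN2-xTB. The alkene unit of the substrate shows a bond order of 1.69 for C8-C1 at the saddle point. The nitrile oxide unit shows a bond order of 2.06 for C4-N2 and a bond order of 1.37 for N2-O5. The new contacts show a bond order of 0.26 for C8-C4 and a bond order of 0.18 for C1-O5.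

The closed ring has C8-C4 of length 1.51 Å at the path's end and C1-O5 measuring 1.45 Å at the product end of the path. The carbon-carbon contact of the saddle point comes next, with C8-C4 at 2.17 Å at the transition state. The forecast of 2.25 Å for C8-C4 ended up 0.08 Å too long. The carbon-oxygen contact appears with C1-O5 of length 2.31 Å at the transition state. The guess of 2.42 Å for C1-O5 was 0.11 Å too long.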